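`C[S:3][O:9][C@@H:8](C1CCCC1)[C:4]#[CH:2]`

Two bonds are at stake, C2-S3 to make and C8-O9 to break, in this reaction: `C[S:3][O:9][C@@H:8](C1CCCC1)[C:4]#[CH:2]>>C[S@@:3]([CH:2]=[C:4]=[CH:8]C1CCCC1)=[O:9]`. The step drawn here, read from left to right, is a [2,3]-sigmatropic rearrangement of a propargylic sulfenate to an allenyl sulfoxide. What do you see on the left? The sulfur S3 carries a methyl group and a single bond to O9, and O9 is joined to C8. C8 is a stereocentre: it bears one hydrogen, a cyclopentyl ring and the alkyne carbon C4. C4 is triply bonded to C2, the terminal carbon, which carries one hydrogen. And what is new on the right? S3 now bears the methyl group, C2 and O9, with O9-S3 as a double bond, and S3 is the stereocentre of the product. C4-C8 rises to a double bond, and C2-C4 is a double bond in place of the triple bond. You now have an allene, C2, C4 and C8, with one hydrogen on C2 and one hydrogen and the cyclopentyl ring on C8. Which atoms react at the saddle point? S3, O9, C8, C4 and C2, in a ring of five atoms. Geometries from B3LYP-D3(BJ)/def2-SVP; on them electronic energies in the gas phase, barriers from the reactant at its lowest located minimum. From B3LYP/def2-SVP to B3LYP-D3(BJ)/def2-SVP this step's barrier goes from 21.8 kcal/mol to 21.3 kcal/mol: by -0.5 kcal/mol. In its class the 138 steps computed alike have a median move of -2.6 kcal/mol; eight of ten are found in the span from -3.9 kcal/mol to -0.5 kcal/mol: this step lies at the upper edge of that span. The class's median added to the barrier at B3LYP/def2-SVP estimates the barrier at B3LYP-D3(BJ)/def2-SVP for a next step computed alike, 2.1 kcal/mol being the allowance: among the steps counted the allowance covered eight of ten or more. With no median added, this step's two barriers, 21.8 kcal/mol and 21.3 kcal/mol, are 0.5 kcal/mol apart; after the median is added the sum, 19.2 kcal/mol, stands 2.1 kcal/mol away, within the allowance; here the barrier at B3LYP/def2-SVP taken as it is lies nearer than the sum. This step belongs to the 138 steps counted.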